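We begin with the groups beside the metal, in the step drawn here: `[RhH:3]<-1(<-[C-:1]#[O+])(<-[C-]#[O+])(<-[CH:4](C[C@]2(C)C(=O)S[C@H](C)C2=O)=[CH2:2]1)<-[P](C(C)(C)C)(C(C)(C)C)C(C)(C)C>>[Rh:3](<-[C-:1]#[O+])(<-[P](C(C)(C)C)(C(C)(C)C)C(C)(C)C)([C@H:4]([CH3:2])C[C@@]1(C)C(=O)[C@H](SC1=O)C)<-[C-]#[O+]`. In the starting complex Rh3 holds tri-tert-butylphosphine and two carbon monoxide ligands. A neural network potential named OrbMol v2 provided both geometries and energies. Arrows mark atoms through which ligands lend electrons to the metal, and neighbouring carbons with arrows are held side-on as one unit. H3 also sits on Rh3, and next to it lies the alkene C4-C2, whose chain runs through one methylene to a five-membered ring holding a sulfur, two carbonyl groups and two methyl groups. That ring stays well away from the metal and takes no part in the bond changes. What happens here is a hydride shift from rhodium to the end carbon of a bound alkene. In the drawing C2-H3 forms while Rh3-H3 and Rh3-C2 break. C4 stays on Rh3 and ends as an alkyl carbon, with C2 now a methyl group on it.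

The drawing leaves several things open. How does the alkene face the hydride at the start? The alkene starts turned across the bond from Rh3 to H3 and must line up on the way. Do other arrangements around Rh3 enter the picture? Forms with the ligands rearranged were not computed. How far does H3 have to travel, and when does it let go of the metal? In the first minimum Rh3-H3 is 1.54 Å, at the saddle point 1.62 Å. At the transition state C2-H3 is 1.53 Å, in the second minimum 1.09 Å. How firmly do the alkene carbons stay on Rh3 during the shift? At the transition state Rh3-C2 measures 2.25 Å, and at the transition state Rh3-C4 comes to 2.14 Å. What becomes of the alkene bond itself? C4-C2 is 1.39 Å in the first minimum, 1.43 Å at the transition state and 1.53 Å in the second minimum. Where does H3 stand relative to C4 at the top? At the saddle point the angle C4-Rh3-H3 comes to 74°.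

Now the energies. OrbMol v2 imitates ωB97M-V/def2-TZVPD, and a small network taught at that level on similar steps corrected the electronic energies. Zero-point energy is left out of the electronic energies, and a hydrogen moves in this step. How much does the shift cost? Values are gas-phase electronic energy, measured from the starting minimum. The step asks for a climb of 16.5 kcal/mol to the saddle point. The barrier comes from one starting conformer. And where does it finish? End minus start comes to 0.3 kcal/mol, and the two count as level.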